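Start with the ring of atoms in which the bonds change: at the saddle point of the step `N#CC[N:4]=[N+:5]=[N-:1].CNC(=O)[CH:2]=[CH2:6]>>CNC(=O)[C@@H:2]1[N:1]=[N:5][N:4](CC#N)[CH2:6]1`, the reacting atoms N4, N5, N1, C2 and C6 form a ring of five atoms. The step drawn here, read from left to right, is a 1,3-dipolar cycloaddition of an azide to an alkene.

What are the two molecules? The azide is `N#CC[N:4]=[N+:5]=[N-:1]`. Its three nitrogens form a chain. N4 carries the cyanomethyl group, N5 stands in the middle with a formal positive charge, and N1 stands at the open end with a formal negative charge. The chain is drawn with two double bonds, N4-N5 and N5-N1. No bond of the cyano group changes in this step.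

The alkene is `[CH2:6]=[CH:2]C(=O)NC`. Its double bond joins C2 and C6. C6 is the methylene end and bears two hydrogens. C2 bears one hydrogen and the amide group, attached through the carbonyl carbon. The amide nitrogen bears one hydrogen and a methyl group.

Which bonds must change? You can read that from the labels. Two bonds form, and each links the azide to the alkene. N4-C6 is a new bond, between the nitrogen with the cyanomethyl group and the methylene end. N1-C2 is the other new bond, between the open end of the azide and the carbon with the amide group. What happens to the old multiple bonds? N4-N5 drops to a single bond, and C6-C2 drops to a single bond. N5-N1 is drawn as a double bond on both sides of the arrow.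

And what is new in the product? `CNC(=O)[C@H:2]1[CH2:6][N:4](CC#N)[N:5]=[N:1]1` is a neutral ring of three nitrogens in a row and two carbons, in which N4 bears the cyanomethyl group and C2, now a stereocentre, bears the amide group.

Both barriers count from the separated molecules, at B3LYP-D3(BJ)/def2-SVP, with geometries and harmonic frequencies of that level, as ideal gases at 298.15 K and 1 atm each; in this class two molecules meet at the saddle point. Added here are the changes in zero-point energy and thermal enthalpy and the entropy term, which is minus the temperature times the change in entropy. The barrier goes from 8.8 kcal/mol in electronic energy to 22.9 kcal/mol in free energy: by +14.1 kcal/mol. Two molecules become one unit at the saddle point, so free motion turns into vibration: the entropy term alone comes to +13.3 kcal/mol. 470 reactions of the class are counted: their median correction is +13.9 kcal/mol, and four of five run from +12.9 kcal/mol to +15.1 kcal/mol; here it lies inside that range. A margin of 1.2 kcal/mol around the electronic barrier plus 13.9 kcal/mol took in at least four in five of these reactions: keep it for a further reaction. For this reaction the sum is 22.7 kcal/mol, the computed barrier 22.9 kcal/mol: a gap of 0.2 kcal/mol, inside the margin.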